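`Cl[C:7]1=[CH:4][CH:3]=[CH:2]C1.C[CH:5]=[O:1]`

Start with the ring of six atoms in which the bonds change, C2, C3, C4, C7, O1 and C5, and read it straight from the reaction as drawn: `Cl[C:7]1=[CH:4][CH:3]=[CH:2]C1.C[CH:5]=[O:1]>>C[C@H:5]1[C@@H:2]2C[C@@:7](Cl)([CH:4]=[CH:3]2)[O:1]1`. As drawn, from left to right, this step is a hetero-Diels-Alder reaction of a diene with a heterodienophile. What are the molecules? On the left you have `Cl[C:7]1=[CH:4][CH:3]=[CH:2]C1`, a cyclopentadiene with a chlorine on C7, and `C[CH:5]=[O:1]`, acetaldehyde, whose carbonyl carbon C5 carries a methyl group and a hydrogen. On the right you have one molecule, `C[C@@H:5]1[O:1][C@:7]2(Cl)[CH:4]=[CH:3][C@H:2]1C2`, a bridged bicycle with C2 and C7 as its bridgeheads; you find the chlorine and O1 together on C7. What is new on the product side? C2-C5 forms, and C7-O1 forms. What is gone? The three double bonds of the left side: C2-C3 drops to a single bond, C4-C7 drops to a single bond, and C5-O1 drops to a single bond. Between the two diene double bonds, C3-C4 rises to a double bond. Both reaction energies are differences between the separate, relaxed molecules of the two sides, product side less reactant side; in this class two molecules become one; the level is B3LYP-D3(BJ)/def2-SVP in the gas phase, for geometries and harmonic frequencies too; each species counts as an ideal gas at 1 atm, 298.15 K. This step has an electronic reaction energy of -9.0 kcal/mol; in free energy it stands at 9.8 kcal/mol: a correction of +18.8 kcal/mol. +15.4 kcal/mol is the entropy term by itself: two freely moving molecules have become one, which trades translation and rotation for vibration; the rest of the correction, +3.4 kcal/mol, is zero-point energy and thermal enthalpy. Over all 22,021 computed steps in which two molecules become one, whatever their class, none larger than 28 non-hydrogen atoms, +18.1 kcal/mol is the median correction, and from +16.1 kcal/mol to +19.7 kcal/mol lie four in five; so a step of no known class is estimated by its electronic reaction energy plus 18.1 kcal/mol, with 2.0 kcal/mol as the margin. The margin is too narrow for some kinds of joining, though, whose correction is only about 15 kcal/mol. Among 648 counted steps of this class the median correction is +18.7 kcal/mol; +17.1 kcal/mol to +19.4 kcal/mol holds four in five; this step's own correction lies inside that range. To estimate the reaction energy in free energy of a further step of this class, add 18.7 kcal/mol to its electronic reaction energy and allow 1.6 kcal/mol, as far as that range reaches from the median; it is the correction's spread that the margin measures: how accurate the reaction energy is at this level is another matter. For this step the count of molecules alone leads to 9.1 kcal/mol, the calculation to 9.8 kcal/mol: a gap of 0.7 kcal/mol, inside the count's margin of 2.0 kcal/mol. By the class's median, -9.0 kcal/mol plus 18.7 kcal/mol, the estimate for this step is 9.7 kcal/mol: a gap of 0.1 kcal/mol to the computed 9.8 kcal/mol, inside the class's margin of 1.6 kcal/mol; here the class's rule comes nearer.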